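One bond has to be made and one has to be broken in `COC(OC)c1ccc[c:1]([N+:2]#[C-:7])c1>>COC(OC)c1ccc[c:1]([C:7]#[N:2])c1`: C1-C7 forms and C1-N2 breaks. The step drawn here, read from left to right, is a rearrangement of an isocyanide to a nitrile. What can the drawing tell a careful reader? The ring carbon C1 carries N2 on the left of the arrow and C7 on the right, and N2 and C7 stay joined to each other on both sides. On the left, N2 bears a formal positive charge and C7 a formal negative one; on the right, neither atom bears a formal charge. The bonds within the six-membered ring and those of the carbon with the two methoxy groups appear unchanged.

The drawing holds no energy. The saddle point and the minima on both sides were optimised at B3LYP-D3(BJ)/def2-SVP, and every other level here is a single point on those structures. How high is the saddle point above the reactant? How different is that number when the same structures are evaluated anew? The level is B3LYP-D3(BJ)/def2-SVP in the gas phase and the energies are given in electronic energy, unless something else is named; a barrier is counted from the reactant at its lowest located minimum. For the saddle point itself, the calculation arrives at a barrier in electronic energy above the reactant at its lowest located minimum at B3LYP-D3(BJ)/def2-SVP in the gas phase that comes to 42.1 kcal/mol. A first single point brings a barrier in electronic energy above the reactant at its lowest located minimum at ωB97M-V/def2-TZVP//B3LYP-D3(BJ)/def2-SVP in the gas phase that comes to 37.1 kcal/mol. A second brings a barrier in electronic energy above the reactant at its lowest located minimum at ωB97X-D/def2-TZVP//B3LYP-D3(BJ)/def2-SVP in the gas phase that comes to 38.9 kcal/mol.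

A barrier leaves the other end of the step open: where do the two sides of the arrow stand relative to each other? The optimised minima give a -19.3 kcal/mol reaction energy in electronic energy between the separate, relaxed molecules of the two sides at B3LYP-D3(BJ)/def2-SVP in the gas phase. The first single point supplies a -19.7 kcal/mol reaction energy in electronic energy between the separate, relaxed molecules of the two sides at ωB97M-V/def2-TZVP//B3LYP-D3(BJ)/def2-SVP in the gas phase. The second supplies a -20.4 kcal/mol reaction energy in electronic energy between the separate, relaxed molecules of the two sides at ωB97X-D/def2-TZVP//B3LYP-D3(BJ)/def2-SVP in the gas phase.

One question remains for the barrier: how large is the gap between each single point and the number from the level of the geometry? Taken in the same order, in electronic energy in the gas phase, the change from B3LYP-D3(BJ)/def2-SVP to ωB97M-V/def2-TZVP//B3LYP-D3(BJ)/def2-SVP lowers the barrier, counted from the reactant at its lowest located minimum, by 5.0 kcal/mol. Next, in electronic energy in the gas phase, the change from B3LYP-D3(BJ)/def2-SVP to ωB97X-D/def2-TZVP//B3LYP-D3(BJ)/def2-SVP lowers the barrier, counted from the reactant at its lowest located minimum, by 3.2 kcal/mol.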